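`C/[N:8]=[N+:2](\C)[N-:6]C(=O)C(F)(F)F.CC[C:7]#[C:5]C>>CC[C:7]1=[C:5](C)[N:8](C)[N:2](C)[N:6]1C(=O)C(F)(F)F`

`CC(=O)[N-:6]/[N+:2](C)=[N:8]/C.CC[C:7]#[C:5]C>>CC[C:7]1=[C:5](C)[N:8](C)[N:2](C)[N:6]1C(C)=O`

The pair shown is made of two reactions of a single class: from left to right as drawn, a 1,3-dipolar cycloaddition of an azimine to an alkyne each time.

The trifluoroacetyl member and the acetyl member share their alkyne, which carries an ethyl group on C7 and a methyl group on C5, and they share the nitrogen chain of the azimine, in which N8 and N2 each carry a methyl group. On the left-hand side of each reaction stand these two separate molecules. N8 is double-bonded to N2 in the azimine, N2 bears a formal positive charge, and N6 bears a formal negative charge. On the right-hand side stands one uncharged molecule, built around a ring of five atoms: C5, N8, N2, N6 and C7.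

The right-hand side has two bonds that the left-hand side lacks, N8-C5 and N6-C7. The triple bond C5-C7 of the alkyne is a double bond in the ring, and N8-N2 drops to a single bond.

The one group that is changed is the group on N6: trifluoroacetyl in the trifluoroacetyl member, acetyl in the acetyl member. On both sides of each reaction, its carbonyl carbon is bonded directly to N6, an atom that gains a bond to C7. The two groups part at the carbon attached to that carbonyl carbon, which bears three fluorine atoms in the trifluoroacetyl member and three hydrogen atoms in the acetyl member. These atoms stand further off, three bonds from N6.

Lower means more negative or less positive, and a lower member is named only where the two differ by more than 1.0 kcal/mol; reactants and products keep the structures optimised at B3LYP-D3(BJ)/def2-SVP, at whichever level their energy is computed; for both members the reaction energy is taken between the separate, relaxed molecules of the two sides, right-hand side less left-hand side; neither the kind of energy nor the medium changes: each number is an electronic reaction energy in the gas phase.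

Taken at B3LYP/def2-SVP, the reaction energy is -54.3 kcal/mol in the trifluoroacetyl member's case and -55.7 kcal/mol in the acetyl member's; the two differ by 1.4 kcal/mol, with the acetyl member the lower.

The reaction energies at B3LYP-D3(BJ)/def2-SVP are -65.3 kcal/mol (the trifluoroacetyl member) and -66.4 kcal/mol (the acetyl member): a difference of 1.1 kcal/mol, and the acetyl member lies lower.

Subtracting the trifluoroacetyl member's reaction energy from the acetyl member's gives the energy of a formal exchange: the acetyl member's reaction forwards, the trifluoroacetyl member's backwards.

Between B3LYP/def2-SVP and B3LYP-D3(BJ)/def2-SVP the shifts in reaction energy are -11.0 kcal/mol for the trifluoroacetyl member, -10.7 kcal/mol for the acetyl member; the difference was -1.4 kcal/mol and becomes -1.1 kcal/mol: a change of 0.3 kcal/mol.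

From 377 reactions of this class 570 pairs were formed and counted: the median shift of a reaction energy is 8.0 kcal/mol in size, the median change of a difference 0.4 kcal/mol; eight in ten differences change by 0.9 kcal/mol or less; a lower member can be named at B3LYP/def2-SVP in 460 pairs: at B3LYP-D3(BJ)/def2-SVP the same member is lower in 424, the other in none, and the call is too close in 36; this pair is part of that count.

For one more pair from the class, the difference at B3LYP-D3(BJ)/def2-SVP can be put equal to the one at B3LYP/def2-SVP, a rule that is off by 0.9 kcal/mol or less eight times out of ten; the ranking is kept in 424 of 460 ranked pairs; the 0.4 kcal/mol of a difference compares with 8.0 kcal/mol for a reaction energy on its own: at least double; what is measured is the change of level, not the error of either level.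

This pair: a change of 0.3 kcal/mol in the difference, within the 0.9 kcal/mol that covers eight pairs in ten; and the acetyl member keeps the lower reaction energy from B3LYP/def2-SVP to B3LYP-D3(BJ)/def2-SVP.

How often such an estimate holds was counted on some computed cases of the class; for further cases it may hold less often.

On the same geometries the more reliable ωB97M-V/def2-TZVP gives reaction energies of -63.1 kcal/mol for the trifluoroacetyl member and -65.3 kcal/mol for the acetyl member.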